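The bonds to make and break come straight from the drawing: `[N-:8]=[N+:1]=[O:2].CCOC(=O)C[C:6]#[CH:4]>>CCOC(=O)C[c:6]1[o:2][n:1][n:8][cH:4]1`. The step drawn here, read from left to right, is a 1,3-dipolar cycloaddition of nitrous oxide to an alkyne. Two bonds are new on the product side, O2-C6 and N8-C4. No link between two atoms is drawn as broken. What is gone is the triple bond C6-C4 of the alkyne and the double bond O2-N1 of nitrous oxide; each of these atom pairs stays joined as a ring bond, as does N1-N8, which is still a double bond in the aromatic ring's Kekulé form. Nitrous oxide is the three-atom partner, drawn as a chain with O2 at one end, N8 at the other and N1 in the middle, with a negative charge on N8 and a positive charge on N1. The other partner is a terminal alkyne and an ethyl ester: C4, at the end of the triple bond, carries a hydrogen, and C6 carries a methylene that leads to the ester group. The product is one neutral molecule, a five-membered ring of one oxygen, two nitrogens and two carbons, with the formal charges of the starting side gone. The ester side chain stands on C6, next to O2, and the hydrogen stands on C4, next to N8. Everything here is at B3LYP-D3(BJ)/def2-SVP in the gas phase, the geometries and harmonic frequencies too; both reaction energies are taken between the separate, relaxed molecules of the two sides, the reactant side's energy being taken off the product side's; in this class two molecules become one. This step's reaction energy: -47.6 kcal/mol in electronic energy, -43.9 kcal/mol with zero-point energy; the correction is +3.7 kcal/mol. Zero-point energy is what vibrations hold even at absolute zero, and the correction is its change from the reactant side to the product side; two molecules end as one, so free motion has turned into further vibrations, and the product side holds more zero-point energy. Leaving the class aside and counting all 30,156 computed steps in which two molecules become one, none larger than 28 non-hydrogen atoms, the corrections have their median at +4.5 kcal/mol; +3.4 kcal/mol to +5.6 kcal/mol holds four in five; where no class is known, the rule by the count of molecules serves: add 4.5 kcal/mol to the electronic reaction energy and keep a margin of 1.1 kcal/mol. That margin comes from the classes counted, most of them cycloadditions, and holds less often outside them. In this one class 119 steps are counted: median correction +3.6 kcal/mol, four fifths of them between +3.3 kcal/mol and +3.8 kcal/mol; the step told here stands inside that range. To estimate the reaction energy with zero-point energy of a further step of this class, add 3.6 kcal/mol to its electronic reaction energy and allow a margin of 0.3 kcal/mol (how far that range reaches from its median: at least four in five of the counted steps stay within that margin); a margin here is on the correction alone, not on the reaction energy's own accuracy. On this step the rule by the count of molecules gives -43.1 kcal/mol against -43.9 kcal/mol computed: 0.8 kcal/mol apart, inside the count's margin of 1.1 kcal/mol. By the class's median, -47.6 kcal/mol plus 3.6 kcal/mol, the estimate for this step is -44.0 kcal/mol: a gap of 0.1 kcal/mol to the computed -43.9 kcal/mol, inside the class's margin of 0.3 kcal/mol; here the class's rule comes nearer.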